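`Br[C:6]#[N+:7][O-:4].COC[C:2](C(C)(C)C)=[S:8]`

Two bonds have to be made in this step, C6-S8 and O4-C2. The step as drawn is `Br[C:6]#[N+:7][O-:4].COC[C:2](C(C)(C)C)=[S:8]>>COC[C@@:2]1(C(C)(C)C)[O:4][N:7]=[C:6](Br)[S:8]1`. As drawn, from left to right, this step is a 1,3-dipolar cycloaddition of a nitrile oxide to a thiocarbonyl group.

Take the two molecules one at a time. In `Br[C:6]#[N+:7][O-:4]` four heavy atoms stand in a row: bromine on C6, C6 joined by a triple bond to N7, and N7 joined to O4. A formal plus charge sits on N7 and a formal minus charge on O4. In `COC[C:2](C(C)(C)C)=[S:8]` the part that reacts is the double bond from C2 to S8. C2 also carries a tert-butyl group and a methoxymethyl group, and the drawing leaves both of them untouched.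

S8 ends up on C6 and O4 ends up on C2, so the two molecules are tied together at both ends. The product `COC[C@@:2]1(C(C)(C)C)[O:4][N:7]=[C:6](Br)[S:8]1` is drawn with a five-membered ring. C6 keeps its bromine. C6-N7 is drawn triple on the left and double on the right, and S8-C2 drops to a single bond. C2 now bears O4, S8 and its two original groups, and the formal charges are gone.

Everything from here on comes from the calculation. Unless something else is named, barriers are counted from the complex of the two partners and given in electronic energy, in the gas phase, at B3LYP-D3(BJ)/def2-SVP. Charges are IAO charges and bond orders are Wiberg bond orders in the IAO basis.

The atoms to look at along the path are C6 with S8 and O4 with C2. In the calculation, 25% of the way along the stretch of the path in which the bonds change, the electronic energy at B3LYP-D3(BJ)/def2-SVP in the gas phase lies 4.3 kcal/mol above the complex of the two partners; C6-S8 measures 2.54 Å (bond order 0.21), O4-C2 measures 2.45 Å (0.16).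

Where on that stretch does the transition state lie? 26% of the stretch of the path in which the bonds change lies before the transition state. How high is the barrier at that point? The calculation gives a barrier that comes to 4.3 kcal/mol in electronic energy above the complex of the two partners at B3LYP-D3(BJ)/def2-SVP in the gas phase. Beside it stands a barrier that comes to 6.7 kcal/mol in electronic energy above the complex of the two partners at ωB97M-V/def2-TZVP//B3LYP-D3(BJ)/def2-SVP in the gas phase.

And how far have C6-S8 and O4-C2 come in bond order at the transition state? The two forming bonds have made 19% of their change in bond order at the transition state, on average: by that measure (under 40% early, over 60% late) it is early; where it lies on the way, in per cent of the stretch, is another measure. The path has a single stage.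

Look again at C6-S8 and O4-C2, the two bonds that close the ring. 74% of the way along the stretch of the path in which the bonds change, the electronic energy at B3LYP-D3(BJ)/def2-SVP in the gas phase lies 14.5 kcal/mol below the complex of the two partners; C6-S8 measures 2.00 Å (bond order 0.83), O4-C2 measures 1.89 Å (0.63). The path goes on beyond the point at 74% of that stretch: the energy there is still 24.9 kcal/mol above the minimum at the product end of the path. The step has a -39.4 kcal/mol reaction energy in electronic energy between the minima at the two ends of the path at B3LYP-D3(BJ)/def2-SVP in the gas phase. For steps of this kind the more reliable ωB97M-V/def2-TZVP puts the reaction energy about 10 kcal/mol lower than B3LYP-D3(BJ)/def2-SVP does, which would make it about -49 kcal/mol for this step.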